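`FC(F)(F)[C:8]#[N+:3][O-:1].CO/[CH:7]=[CH:4]/C#N`

The structures show three groups at or beside the reacting atoms: a trifluoromethyl group on C8, a methoxy group on C7 and a cyano group on C4. The first molecule is trifluoroacetonitrile oxide, `[O-:1][N+:3]#[C:8]C(F)(F)F`. Its reacting chain runs from C8 through N3 to O1: C8 is joined to N3 by a triple bond, N3 bears a positive formal charge, and O1, bonded to N3, bears a negative formal charge. The second molecule, `CO/[CH:7]=[CH:4]/C#N`, is an alkene whose double bond joins C7 to C4. Each of these two carbons carries one hydrogen and one substituent, and the methoxy and cyano groups are drawn trans across the double bond.

The two ends of the chain each attach to one alkene carbon: the new bonds C8-C4 and O1-C7 form, so that C8 is joined to the carbon with the cyano group and O1 to the carbon with the methoxy group. C8-N3 drops from a triple to a double bond, and C4-C7 drops to a single bond. As drawn, no bond breaks, and every atom of both molecules is found in the single product.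

That product, `CO[C@@H:7]1[O:1][N:3]=[C:8](C(F)(F)F)[C@H:4]1C#N`, is an isoxazoline with a ring of five atoms, running from O1 to N3, C8, C4 and C7 and back to O1. It carries no formal charges. The trifluoromethyl group stays on C8, which is now a ring carbon doubly bonded to N3. The cyano group stays on C4, the ring carbon between C8 and C7. The methoxy group stays on C7, which is also bonded to the ring oxygen O1, so that this carbon bears two oxygens. C4 and C7 each keep their hydrogen, and both are drawn as stereocentres.

This reaction's class has a card, which rests on 33 reactions of our own computing; each is, as drawn, a 1,3-dipolar cycloaddition of a nitrile oxide to an alkene, and has a path that joins its two ends; all of them pair a nitrile oxide with an (E)-1,2-disubstituted alkene, and vary in the group on the nitrile oxide's carbon and in the (E) group on the beta carbon of the unsaturated nitrile. At ωB97M-V/def2-TZVP//B3LYP-D3(BJ)/def2-SVP in the gas phase, all energies are electronic; a barrier counts from the separated molecules. Eight of ten barriers of the card lie between 10.8 kcal/mol and 21.3 kcal/mol; the median is 14.0 kcal/mol. With each member left out in turn, the median of the others misses its barrier by 4.5 kcal/mol on the mean and comes within two kcal/mol for 9% of them. The card's estimate for this reaction, made without it, comes to 15.1 kcal/mol. The barrier from the calculation itself is 12.5 kcal/mol. This barrier lies inside the span in which eight of ten of the card's barriers lie. At 2.6 kcal/mol too high, the estimate's miss is smaller than the card's mean error of 4.5 kcal/mol. At the saddle point, C8-C4: between 2.04 Å and 2.20 Å in eight of ten of the card's reactions, 2.13 Å by the card's estimate, 2.19 Å in the calculation; O1-C7: between 2.25 Å and 2.45 Å in eight of ten of the card's reactions, 2.31 Å by the card's estimate, 2.46 Å in the calculation. By how far its bonds have changed, this is an early transition state.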